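Bonds to form and break in `C[CH2:9]CC(N)(O)[C:3](=O)[OH:1]>>C[CH:9]1CC(N)(O)[C:3]1=O.[OH2:1]`: C9-C3 and O1-H9 form, C9-H9 and C3-O1 break. What changes in this step is this: a carbon-carbon bond forms, a hydrogen-oxygen bond forms, a carbon-hydrogen bond breaks and a carbon-oxygen bond breaks; the class of this step holds steps that start from one molecule, taken from two public data sets and computed anew, that share one pattern of such changes with it. In the steps of one class the same bonds change and the same ones share an atom; the members have at most 10 non-hydrogen atoms.

Start with the reactant, `C[CH2:9]CC(N)(O)[C:3](=O)[OH:1]`: one open-chain carboxylic acid with five carbons in a row. C3 is the carboxyl carbon. It bears a carbonyl oxygen and the hydroxyl oxygen O1, and O1 carries one hydrogen of its own. The next carbon along the chain bears an amino group and a hydroxyl group and has no hydrogen. Then comes a methylene carbon, then C9, then a terminal methyl group. C9 is a methylene carbon as well, and H9 is one of its two hydrogens. Note the spacing: C3 and C9 are three bonds apart along the chain, with two carbons between them.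

The step turns one molecule into two. One product is water, `[OH2:1]`, made of O1, its own hydrogen and H9. The other is `C[CH:9]1CC(N)(O)[C:3]1=O`, a cyclobutanone: the new bond C9-C3 closes a ring of four carbons. In that ring C3 is now a ketone carbon bearing only its carbonyl oxygen beyond its two ring bonds, and C9 bears the methyl group and one hydrogen.

At the saddle point the reacting atoms C9, H9, O1 and C3 form a ring of four atoms.

The two barriers told here count from the minimum at the reactant end of the path; in this class one molecule passes through the saddle point; all at B3LYP-D3(BJ)/def2-SVP, geometries and harmonic frequencies too, as an ideal gas at 298.15 K and 1 atm. Zero-point energy, thermal enthalpy and entropy all change on the way up; the first two changes, and minus the temperature times the third, make the electronic barrier a free energy of activation. -3.7 kcal/mol: that is the correction of this step, whose barrier is 89.1 kcal/mol in electronic energy and 85.4 kcal/mol in free energy. 34 steps of the class are counted: their median correction is -4.8 kcal/mol, and four of five run from -6.7 kcal/mol to -3.3 kcal/mol; this step's correction lies inside that range. With 4.8 kcal/mol taken off, the electronic barrier met the barrier in free energy within 1.9 kcal/mol in at least four of five counted steps; the same serves for a further step of the class. Applied here the rule yields 84.3 kcal/mol, the calculation 85.4 kcal/mol; that leaves 1.1 kcal/mol, which is inside the margin.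

How often such an estimate holds was counted on some computed cases of the class; for further cases it may hold less often.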